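Student: if I quote a barrier for this ring closure, how far does the number depend on the level at which it was obtained?

Tutor: Let us begin with the molecule itself, `C[C:8]#[C:3][NH:5]/[N:4]=[CH:9]\N`. C8 and C3 are the two carbons of an alkyne. C8 carries a methyl group, and C3 is bonded to the nitrogen N5, which bears a hydrogen. N5 is joined to N4, and N4 is doubly bonded to C9, a carbon that holds one hydrogen and an amino group. The chain from C8 through C3, N5 and N4 to C9 has five atoms, so joining its ends closes a five-membered ring.

That is what the product `C[C:8]1=[C-:3][NH+:5]=[N:4][C@H:9]1N` shows. C9-C8 forms, the one new bond of the step. C3-C8 drops to a double bond, C9-N4 drops to a single bond, and N5-N4 rises to a double bond. As drawn, C3 ends with a negative formal charge and N5 with a positive one, while C9 becomes a stereocentre that keeps its amino group.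

How high is the saddle point of this closure, and where does the ring lie relative to the open chain? A convention comes before any figure: unless something else is named, an energy here is an electronic energy at B3LYP-D3(BJ)/def2-SVP in the gas phase, and a barrier is counted from the minimum at the reactant end of the path. The saddle point and both minima were optimised at that level, and every other level is a single point on those structures.

For the climb to the saddle point, the calculation finds a 56.5 kcal/mol barrier in electronic energy above the minimum at the reactant end of the path at B3LYP-D3(BJ)/def2-SVP in the gas phase. The closed ring then lies at a reaction energy in electronic energy between the minima at the two ends of the path at B3LYP-D3(BJ)/def2-SVP in the gas phase that comes to 26.1 kcal/mol.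

What does the next level say? It yields a 62.9 kcal/mol barrier in electronic energy above the minimum at the reactant end of the path at M06-2X/def2-TZVP//B3LYP-D3(BJ)/def2-SVP in the gas phase. As for the shift, going from B3LYP-D3(BJ)/def2-SVP to M06-2X/def2-TZVP//B3LYP-D3(BJ)/def2-SVP, in electronic energy in the gas phase, raises the barrier, counted from the minimum at the reactant end of the path, by 6.4 kcal/mol. For the ring, this level has a reaction energy in electronic energy between the minima at the two ends of the path at M06-2X/def2-TZVP//B3LYP-D3(BJ)/def2-SVP in the gas phase that comes to 28.0 kcal/mol.

And the third level? Here the computed result is a 58.9 kcal/mol barrier in electronic energy above the minimum at the reactant end of the path at ωB97M-V/def2-TZVP//B3LYP-D3(BJ)/def2-SVP in the gas phase, beside a reaction energy in electronic energy between the minima at the two ends of the path at ωB97M-V/def2-TZVP//B3LYP-D3(BJ)/def2-SVP in the gas phase that comes to 22.7 kcal/mol. Set against the level of the geometry, going from B3LYP-D3(BJ)/def2-SVP to ωB97M-V/def2-TZVP//B3LYP-D3(BJ)/def2-SVP, in electronic energy in the gas phase, raises the barrier, counted from the minimum at the reactant end of the path, by 2.4 kcal/mol.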